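A: Take `C[Si:8](C)(C)[C@@H:2]1[CH:1]=[CH:5][CH:7]=[C:3]1OC(F)(F)F` and `C[Si:8](C)(C)[C@@H:2]1[CH:1]=[CH:5][CH:7]=[C:3]1c1ccco1`. In each, C2 carries the trimethylsilyl group and its ring neighbour C3 carries the varied group: trifluoromethoxy in one member, 2-furyl in the other.

B: What has to happen to those atoms?

A: Si8-C2 breaks and Si8-C3 forms. Around the ring, C2-C1 and C7-C5 rise to double bonds, while C3-C7 and C5-C1 drop to single bonds. The varied group therefore sits on an atom that gains a bond, next to the atom that loses one.

B: What would one expect from the structures alone?

A: The forecaster pictured silicon bridging C2 and C3 with the ring taking on anion character. It reasoned that the pull of the trifluoromethoxy group should ease that charge. It thought this group would give up only weak conjugation as C3 turned tetrahedral. The forecaster argued that the 2-furyl group would lose full conjugation with the diene. It expected that ring to offer weak compensation. The forecaster concluded that the trifluoromethoxy member would have the lower barrier, by a definite gap. Unless something else is named, an energy here is an electronic energy at ωB97M-V/def2-TZVP on geometries from B3LYP-D3(BJ)/def2-SVP in the gas phase, and a barrier is counted from the reactant at its lowest located minimum. The blind forecast that the trifluoromethoxy member would have the lower barrier does not hold: the barrier in electronic energy above the reactant at its lowest located minimum at ωB97M-V/def2-TZVP//B3LYP-D3(BJ)/def2-SVP in the gas phase for the trifluoromethoxy member, 18.1 kcal/mol, is higher than that for the 2-furyl member, 15.4 kcal/mol. On the gap, the blind forecast of 2.0 kcal/mol for the gap by which the trifluoromethoxy member would lie below the other, both barriers taken in electronic energy above the reactant at its lowest located minimum at ωB97M-V/def2-TZVP//B3LYP-D3(BJ)/def2-SVP in the gas phase, came out 4.7 kcal/mol too large.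

B: Put the two members side by side for me.

A: The barrier in electronic energy above the reactant at its lowest located minimum at ωB97M-V/def2-TZVP//B3LYP-D3(BJ)/def2-SVP in the gas phase of the trifluoromethoxy member lies 2.7 kcal/mol above that of the 2-furyl member.

B: Now the transition states. The group stands on C3, and the bond to ask about is Si8-C3, then Si8-C2. How far has each come?

A: The charges are IAO charges and the bond orders are of Wiberg's kind, in the IAO basis, at B3LYP-D3(BJ)/def2-SVP. The transition state is central in both members. The two members are about the same in the mean share of their change in bond order that the two forming and breaking bonds have made, the charge on Si8 and the synchronicity, all at the transition state.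

B: Then look at the ring carbons. What does C3, the carbon that carries the group, show?

A: At that atom, the charge on C3 at the transition state of the 2-furyl member, -0.11 e, is more negative than that at the transition state of the trifluoromethoxy member, 0.07 e.

B: And C2, the atom that Si8 leaves?

A: The calculation has -0.24 e on C2 at the transition state of the 2-furyl member, beside -0.26 e on C2 at the transition state of the trifluoromethoxy member.

B: Where does the step end in each member?

A: The 2-furyl member comes to a reaction energy for the 2-furyl member of 5.3 kcal/mol in electronic energy between the separate, relaxed molecules of the two sides at ωB97M-V/def2-TZVP//B3LYP-D3(BJ)/def2-SVP in the gas phase. The trifluoromethoxy member comes to a reaction energy for the trifluoromethoxy member of 6.3 kcal/mol in electronic energy between the separate, relaxed molecules of the two sides at ωB97M-V/def2-TZVP//B3LYP-D3(BJ)/def2-SVP in the gas phase.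

B: And the barriers from the method that supplied the geometries?

A: For those, the barrier in electronic energy above the reactant at its lowest located minimum at B3LYP-D3(BJ)/def2-SVP in the gas phase for the 2-furyl member, 17.4 kcal/mol, is lower than that for the trifluoromethoxy member, 20.1 kcal/mol.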